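`CC[N+:7](=[CH2:1])[O-:2].N#C[C:4](C#N)=[CH2:6]>>CC[N:7]1[CH2:1][C:4](C#N)(C#N)[CH2:6][O:2]1`

As drawn, a nitrone with an ethyl group on nitrogen meets an alkene that carries two cyano groups on one carbon and ends in a methylene group. The product is a saturated ring of five atoms holding nitrogen and oxygen side by side. Two bonds form, C1-C4 and O2-C6.

In the naming used from here on, partner A is `[CH2:1]=[N+:7]([O-:2])CC`, which bears C1, O2 and N7, and partner B is `[CH2:6]=[C:4](C#N)C#N`, which bears C4 and C6. In the calculation, the reactant end of the path is one complex in which the two partners lie side by side.

Bond by bond, the Wiberg order (IAO basis, at B3LYP-D3(BJ)/def2-SVP) at the reactant end of the path, then at the transition state, then at the product end: C1-C4 0.03, 0.23, 0.90; O2-C6 0.10, 0.62, 0.97; C1-N7 1.60, 1.53, 1.03; C4-C6 1.68, 1.24, 0.93; N7-O2 1.28, 1.11, 0.96.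

O2 is the oxide oxygen of the nitrone and C6 the methylene carbon of the alkene; C1 is the methylene carbon of the nitrone and C4 the carbon that bears both cyano groups. On these two new bonds the calculation finds that of the bonds that form or break, O2-C6, which forms, has come furthest at the transition state, 60% of its change in bond order, and C1-C4, which forms, least, 23%.

C1-C4 and O2-C6 make up 50% and 50% of the stretching of the two forming bonds in the transition state's imaginary mode (309i cm-1): about even shares.

Both molecules are bent out of their resting shapes as the ring of five reacting atoms closes: to reach their shapes at the transition state the two partners need about as much electronic energy at B3LYP-D3(BJ)/def2-SVP in the gas phase: partner A 12.6 kcal/mol, partner B 14.4 kcal/mol. Set against that cost, the computed saddle point shows an electronic interaction energy of -31.3 kcal/mol between the two distorted partners at the transition state at B3LYP-D3(BJ)/def2-SVP in the gas phase.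

The IAO charges on the labelled atoms, at B3LYP-D3(BJ)/def2-SVP, in e, again at the reactant end of the path, the transition state and the product end: C1 -0.23, -0.12, -0.13; N7 0.28, 0.18, -0.07; O2 -0.49, -0.35, -0.30; C4 -0.10, -0.20, -0.06; C6 -0.16, -0.10, -0.04.

O2 carries the formal negative charge in the drawing of the nitrone, next to the formally positive N7, and among the labelled atoms O2 has become more positive by 0.14 e on the way to the transition state, more than any other.

Added up over the changing bonds that end at one atom, the Wiberg orders at the reactant end of the path, at the transition state and at the product end come to: O2 (O2-C6 and N7-O2): 1.38, 1.73, 1.93, at the transition state neither lowest nor highest by as much as 0.10.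

For the closing of the ring through C1-C4 and O2-C6 the calculation gives a barrier in electronic energy above the separated molecules at ωB97M-V/def2-TZVP//B3LYP-D3(BJ)/def2-SVP in the gas phase that comes to -1.8 kcal/mol.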